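We start with what the forecaster had in front of it: the structures, the list of bonds that change, the level, the medium and the question. It could not see a length, a bond order, a charge or an energy. So let us stand where it stood and put the step on the board as drawn: `COc1ccccc1[C:9]1=[CH:8][C@H:2](C)[N:3]=[N:4][CH2:1]1>>COc1ccccc1[C:9](/[CH:8]=[CH:2]\C)=[CH2:1].[N:3]#[N:4]`. As drawn, from left to right, this step is a retro-Diels-Alder loss of dinitrogen from a 3,6-dihydropyridazine to a diene.

We read the structure atom by atom. The ring has six atoms, C1, C9, C8, C2, N3 and N4. C9 bears a benzene ring with a methoxy group on the neighbouring ring carbon. C2 bears a methyl group and one hydrogen, and C1 is a methylene end. C8 and C9 are doubly bonded, and so are N3 and N4.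

Now the changes as drawn. C2-N3 and C1-N4 break. C2-C8 and C9-C1 rise to double bonds, C8-C9 drops to a single bond, and N4-N3 becomes the triple bond of the departing molecule.

The forecaster reasoned that nitrogen leaving as a very stable small molecule would set free a great deal of energy. It reasoned that the carbon framework would also gain a diene conjugated with the aryl ring. From that driving force the forecaster concluded that the transition state would be early, with only modest stretching of the breaking bonds.

The forecaster argued that the two breaking bonds would differ. The forecaster reasoned that the methyl group on C2 would stabilise the character developing there as C2-N3 lengthened. The forecaster thought that C1-N4 should trail, since the new double bond at C1 would have to twist the aryl-bearing carbon into a terminal alkene. The forecaster concluded that C2-N3 would be stretched beyond C1-N4 at the transition state.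

On the height of the climb, the forecaster judged that rings of this type should lose nitrogen on mild warming; it reasoned that the barrier should be sized accordingly.

Now we turn to the calculation, and we take the lengths for a start. We begin with the two bonds that break: the calculation has C2-N3 at 1.50 Å at the reactant end of the path and C1-N4 at 1.49 Å. Moving to the saddle point, the optimised structure has C2-N3 at 1.89 Å at the transition state. The forecast of 2.25 Å for C2-N3 is 0.36 Å longer than the calculated value. At the methylene end we find C1-N4 at 1.83 Å. The forecast of 2.05 Å for C1-N4 is 0.22 Å longer than the calculated value.

Lengths tell us where the atoms sit, and the next thing to ask is how much bonding remains. By bond order is meant the Wiberg bond order in the IAO basis, by charge the IAO charge, at B3LYP-D3(BJ)/def2-SVP. The two breaking bonds stand with a bond order of 0.54 for C2-N3 at the transition state and a bond order of 0.59 for C1-N4. In the carbon framework we read a bond order of 1.28 for C2-C8, a bond order of 1.25 for C9-C1 and a bond order of 1.52 for C8-C9. The nitrogen pair has a bond order of 2.37 for N4-N3.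

How far along is that? C2-N3 has covered 43% of the way to its product bond order, and C1-N4 has covered 39% of the way to its product bond order. On average the two breaking bonds stand at 41% of their change in bond order. As for the place of the saddle point on the path, the blind forecast that the transition state would be early does not hold: the transition state is central. At the transition state, C2-N3 and C1-N4 are about equally far along. Along the path C2-N3 and C1-N4 change together. Along the path the bonds change in one stage.

Next we look at the atoms of those two bonds, each charge beside its value in the reactant. The nitrogens come with N4 with a charge of -0.10 e at the reactant end of the path and N4 with a charge of -0.07 e at the transition state, and its neighbour shows N3 with a charge of -0.11 e at the reactant end of the path and N3 with a charge of -0.08 e at the transition state. On the carbon side we write down C2 with a charge of -0.04 e at the reactant end of the path and C2 with a charge of -0.06 e at the transition state. The methylene end has C1 with a charge of -0.18 e at the reactant end of the path and C1 with a charge of -0.21 e at the transition state.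

That leaves the energies for the last corner of the board. Energies are given in electronic energy at PBE0-D3(BJ)/def2-TZVP//B3LYP-D3(BJ)/def2-SVP in the gas phase, unless something else is named, and a barrier is counted from the minimum at the reactant end of the path. For the step as a whole the calculation has a reaction energy in electronic energy between the minima at the two ends of the path at PBE0-D3(BJ)/def2-TZVP//B3LYP-D3(BJ)/def2-SVP in the gas phase that comes to -27.3 kcal/mol. The climb to the transition state comes out as a 15.9 kcal/mol barrier in electronic energy above the minimum at the reactant end of the path at PBE0-D3(BJ)/def2-TZVP//B3LYP-D3(BJ)/def2-SVP in the gas phase. The blind forecast of 24.0 kcal/mol for the barrier in electronic energy above the minimum at the reactant end of the path at PBE0-D3(BJ)/def2-TZVP//B3LYP-D3(BJ)/def2-SVP in the gas phase lies 8.1 kcal/mol over the calculated value. On the same geometries the more reliable ωB97M-V/def2-TZVP gives this step a reaction energy of -36.3 kcal/mol.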